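The question: which bonds change in the reaction drawn here, and what does each product carry away from the ring?

The reactant `C[C@@H]1OOO[C@H]1C(C)(C)C` has a tert-butyl group on one ring carbon and a methyl group on the other, and each of these two carbons also bears one hydrogen. With labels on the reacting atoms, the reaction is `CC(C)(C)[C@@H:4]1[O:3][O:1][O:6][C@H:9]1C>>C/[CH:9]=[O+:6]/[O-:1].CC(C)(C)[CH:4]=[O:3]`. As drawn, from left to right, this step is a cycloreversion of a primary ozonide to a carbonyl oxide and a carbonyl compound.

The reactant is a five-membered ring of two carbons and three oxygens. Going round it, the atoms are C4, O3, O1, O6 and C9, and the bond between C9 and C4 closes the ring. C4 carries the tert-butyl group and C9 carries the methyl group. Both ring carbons are stereocentres as drawn. O1 is the middle oxygen of the three, bonded to O3 and O6, and each of those two oxygens is also bonded to a ring carbon. Every ring bond is drawn single, and no atom bears a formal charge.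

Two bonds break: C9-C4, the carbon-carbon bond of the ring, and O1-O3, a bond between two oxygens. These two breaks divide the ring into two fragments, one holding C4 and O3, the other holding C9, O6 and O1. In the carbonyl compound `CC(C)(C)[CH:4]=[O:3]`, an aldehyde, O3-C4 rises to a double bond, and C4 bears the tert-butyl group and one hydrogen. In the carbonyl oxide `C/[CH:9]=[O+:6]/[O-:1]`, C9-O6 rises to a double bond, and C9 bears the methyl group and one hydrogen. O6 now bears a formal positive charge, and O1, now a terminal oxygen, bears a formal negative charge, which leaves the carbonyl oxide neutral overall.

In this class one molecule passes through the saddle point; level, geometries and harmonic frequencies: B3LYP-D3(BJ)/def2-SVP; an ideal gas, 298.15 K, 1 atm; barriers count from the reactant at its lowest located minimum. The Gibbs free energy of activation is the electronic barrier plus the changes in zero-point energy and thermal enthalpy, plus the entropy term, which is minus the temperature times the change in entropy. The barrier goes from 17.6 kcal/mol in electronic energy to 15.1 kcal/mol in free energy: by -2.5 kcal/mol. One molecule keeps its translation and nearly all its rotation: the entropy term alone comes to -0.6 kcal/mol. Over 32 counted reactions of the class: a median of -2.1 kcal/mol, -2.5 kcal/mol to -1.6 kcal/mol for four in five; here it lies at the lower end of that range. A margin of 0.5 kcal/mol around the electronic barrier less 2.1 kcal/mol took in at least four in five of these reactions: keep it for a further reaction. 17.6 kcal/mol less 2.1 kcal/mol leaves 15.5 kcal/mol; computed: 15.1 kcal/mol; the gap, 0.4 kcal/mol, lies inside the margin.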